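Which bonds must be made and which broken, and between which labelled atoms, in `[Cl:9][C:8][Cl:2].FC[C:7]#[CH:3]>>FC[C:7]1=[CH:3][C@:8]1([Cl:9])[Cl:2]`? As drawn, from left to right, this step is an addition of a singlet carbene to an alkyne (a cyclopropene forms). Two bonds must be made, C8-C3 and C8-C7, and the drawing marks none as broken; C3-C7 is drawn triple on the left and double on the right. The left side holds two molecules. The carbene `[Cl:9][C:8][Cl:2]` is dichlorocarbene: its C8 carries Cl9 and Cl2 and is bonded to nothing else. The alkyne `[CH:3]#[C:7]CF` has its triple bond between C3, which carries one hydrogen, and C7, which carries a fluoromethyl group. The right side holds one molecule, the cyclopropene `FC[C:7]1=[CH:3][C:8]1([Cl:9])[Cl:2]`. Its three-membered ring consists of C3, C7 and C8. In this molecule C8 is bonded to four atoms: Cl9, Cl2, C3 and C7.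

Electronic energies in the gas phase are used throughout; each reaction energy is taken between the separate, relaxed molecules of the two sides; only the level of the energy changes: the geometries are those of B3LYP-D3(BJ)/def2-SVP. At B3LYP-D3(BJ)/def2-SVP this step's reaction energy is -72.1 kcal/mol; at B3LYP-D3(BJ)/def2-TZVP it is -64.2 kcal/mol: a shift of +7.9 kcal/mol. Over 239 counted steps of this class, the median shift is +8.1 kcal/mol and eight of ten fall between +6.8 kcal/mol and +9.2 kcal/mol; among those counted, this step lies inside that span. For a further step of this class, add 8.1 kcal/mol to the value at B3LYP-D3(BJ)/def2-SVP, and the result estimates its reaction energy at B3LYP-D3(BJ)/def2-TZVP, with a margin of 1.3 kcal/mol, that span's farthest reach from its median; it is the shift's spread that the margin measures: how near either level comes to the true value is another matter. This step by the rule: -72.1 kcal/mol plus 8.1 kcal/mol comes to -64.0 kcal/mol; the calculation at B3LYP-D3(BJ)/def2-TZVP has -64.2 kcal/mol; 0.2 kcal/mol apart, inside the margin.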